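The forecaster thought that the ring in this drawing would be poor in electrons and that its ester group would make it poorer still: `COC(=O)[c:9]1[n:8][n:2][cH:7][n:10][n:3]1.C[C:6]#[C:5]Br>>COC(=O)[C@:9]12[N:8]=[N:2][C@H:7]([N:10]=[N:3]1)[C:5](Br)=[C:6]2C`.

As drawn, from left to right, this step is a Diels-Alder reaction of an azine with an alkyne.

Partner A is `COC(=O)[c:9]1[n:8][n:2][cH:7][n:10][n:3]1`, which bears N2, N3, C7, N8, C9 and N10, and partner B is `C[C:6]#[C:5]Br`, which bears C5 and C6.

Before anything can be judged, what does the drawing itself fix? The ring of partner A has six atoms, four nitrogens and the two carbons C7 and C9. C9 carries the ester group and C7 a hydrogen. In partner B, C5 carries the bromine and C6 the methyl group. Two bonds form, C9-C6 and C7-C5. The triple bond C6-C5 is drawn as a double bond in the product, and there C9 and C7 are joined by three two-atom bridges.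

What has to be known about the forming bonds? The forecaster reasoned that C7 would be the open end of the ring, bare of any substituent and with a large share in the accepting orbital. The forecaster judged that the ester group should stand in the way at C9. The forecaster argued that the bromine and the methyl group would both push density toward C6, and that C6 would then have to pair with that encumbered carbon, but was probably mistaken about the methyl group, which tends to push π density toward the far carbon, C5. The forecaster expected C7-C5 to be the shorter of the two forming bonds at the saddle point, with C9-C6 noticeably longer.

And how high should the climb be? The forecaster judged partner B a sluggish partner for a ring with a single substituent. The forecaster assumed that the loss of translational and rotational freedom would add to the electronic barrier. The forecaster pictured both forming bonds still long and the ring already distorted at the saddle point. The forecaster concluded that the transition state should be central.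

Now to the calculation, and to the height. A height means nothing until its yardstick is named: unless the sentence names something else, read every energy as free energy (low modes after Grimme, 1 M) at ωB97M-V/def2-TZVP on geometries from B3LYP-D3(BJ)/def2-SVP in the gas phase and every barrier as measured from the separated molecules. For this step the calculation gives a 29.5 kcal/mol barrier above the separated molecules, in free energy (low modes after Grimme, 1 M) at ωB97M-V/def2-TZVP//B3LYP-D3(BJ)/def2-SVP in the gas phase. The blind forecast of 27.0 kcal/mol for the barrier in free energy (low modes after Grimme, 1 M) above the separated molecules at ωB97M-V/def2-TZVP//B3LYP-D3(BJ)/def2-SVP in the gas phase turned out 2.5 kcal/mol too low.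

What lies at the far end of the path? The step comes with a -31.2 kcal/mol reaction energy between the separate, relaxed molecules of the two sides, in free energy (low modes after Grimme, 1 M) at ωB97M-V/def2-TZVP//B3LYP-D3(BJ)/def2-SVP in the gas phase. Does anything stop on the way there, an intermediate for instance? The path runs in one stage.

Which pair of frontier orbitals stands closest? The gap from the HOMO of partner B to the LUMO of partner A at B3LYP-D3(BJ)/def2-SVP, 3.6 eV, is smaller than the gap from the HOMO of partner A to the LUMO of partner B at B3LYP-D3(BJ)/def2-SVP, 7.1 eV. Does charge actually move between the two molecules? The terms need naming before that can be answered: charges are IAO charges and bond orders are Wiberg bond orders in the IAO basis, at B3LYP-D3(BJ)/def2-SVP. On the way up, partner B has given up 0.11 e of charge at the transition state, and partner A has taken up 0.11 e of charge at the transition state.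

How far apart do the reacting carbons stand at the saddle point? The optimised structure has a C9-C6 distance of 2.39 Å at the transition state. The forecast of 2.38 Å for C9-C6 turned out 0.01 Å too short, which counts as a hit. The other pair of carbons comes out with a C7-C5 distance of 2.12 Å. The forecast of 2.18 Å for C7-C5 turned out 0.06 Å too long, which counts as a hit. For scale, the two bonds reach a C9-C6 distance of 1.51 Å at the product end of the path and a C7-C5 distance of 1.49 Å.

A distance is still one step removed from bonding, so what do the bond orders say? The forming bonds appear as C9-C6 with a bond order of 0.23 at the transition state and C7-C5 with a bond order of 0.35. The triple bond of partner B appears as C6-C5 with a bond order of 2.39. Within the ring, the nitrogen pairs show N3-N10 with a bond order of 1.59 and N8-N2 with a bond order of 1.58. Around C9 the ring has C9-N3 with a bond order of 1.26 and C9-N8 with a bond order of 1.27. Around C7 it has N10-C7 with a bond order of 1.24 and N2-C7 with a bond order of 1.25.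

How far has each forming bond come on its way from the reactants to the product? C9-C6 stands at 23% of its change in bond order, and C7-C5 stands at 34% of its change in bond order. The two forming bonds have made 28% of their change in bond order on average.

Where, then, does the saddle point sit on the path? The blind forecast that the transition state would be central does not hold: the transition state is early.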